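The bonds at stake are read off the drawn reaction, `Clc1ccccc1[C@@H:6]1[CH:2]=[CH:9][O:4]1>>Clc1ccccc1/[CH:6]=[CH:2]/[CH:9]=[O:4]`: O4-C6 breaks, O4-C9 rises to a double bond, C2-C6 rises to a double bond, and C9-C2 drops to a single bond. The reactant carries a four-membered ring with one oxygen atom and one carbon-carbon double bond, and a chlorophenyl group stands on the saturated ring carbon. The product is an open chain: the aryl ring, a trans carbon-carbon double bond, and an aldehyde group at the end. The step drawn here, read from left to right, is a four-electron ring opening of a 2H-oxete.

How high is the saddle point between these two structures? What becomes of that number when the kind of energy is changed, and what becomes of it when the level of theory is changed on the same geometries? And where does the step end?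

For the numbers that now come, barriers are counted from the reactant at its lowest located minimum; unless something else is named they are given in electronic energy, in the gas phase, at ωB97M-V/def2-TZVP//B3LYP-D3(BJ)/def2-SVP. The calculation gives a 22.7 kcal/mol barrier in electronic energy above the reactant at its lowest located minimum at ωB97M-V/def2-TZVP//B3LYP-D3(BJ)/def2-SVP in the gas phase.

The next kind of energy adds the zero-point term, and the same saddle point then stands at a 21.4 kcal/mol barrier in electronic energy with zero-point energy above the reactant at its lowest located minimum at ωB97M-V/def2-TZVP//B3LYP-D3(BJ)/def2-SVP in the gas phase. The enthalpy of activation is the difference in enthalpy between the saddle point and the reactant. For this step the thermal terms bring a 21.4 kcal/mol barrier in enthalpy above the reactant at its lowest located minimum at ωB97M-V/def2-TZVP//B3LYP-D3(BJ)/def2-SVP in the gas phase. The free energy comes next, with a 21.3 kcal/mol barrier in free energy (harmonic, 1 atm) above the reactant at its lowest located minimum at ωB97M-V/def2-TZVP//B3LYP-D3(BJ)/def2-SVP in the gas phase. A separate treatment of the low modes gives a 21.4 kcal/mol barrier in free energy (low modes after Grimme, 1 atm) above the reactant at its lowest located minimum at ωB97M-V/def2-TZVP//B3LYP-D3(BJ)/def2-SVP in the gas phase. A change of standard state leaves two further entries, a 21.3 kcal/mol barrier in free energy (harmonic, 1 M) above the reactant at its lowest located minimum at ωB97M-V/def2-TZVP//B3LYP-D3(BJ)/def2-SVP in the gas phase and a 21.4 kcal/mol barrier in free energy (low modes after Grimme, 1 M) above the reactant at its lowest located minimum at ωB97M-V/def2-TZVP//B3LYP-D3(BJ)/def2-SVP in the gas phase. The functional behind the geometries offers the same comparison as a shift: going from electronic energy to free energy (harmonic, 1 atm) at B3LYP-D3(BJ)/def2-SVP in the gas phase lowers the barrier, counted from the reactant at its lowest located minimum, by 1.4 kcal/mol.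

The level of theory is the second thing to vary, with the structures held fixed. Side by side, on the geometries optimised at B3LYP-D3(BJ)/def2-SVP, the saddle point's and those of the minima on both sides, the barrier in electronic energy above the reactant at its lowest located minimum in the gas phase comes to 18.5 kcal/mol at B3LYP-D3(BJ)/def2-SVP, 17.3 kcal/mol at B3LYP/6-31G(d), 25.4 kcal/mol at M06-2X/6-311+G(d,p), 26.5 kcal/mol at M06-2X/6-31G(d) and 22.7 kcal/mol at ωB97M-V/def2-TZVP. Each level can also be set against the one that produced the geometries. For the first of these comparisons, set against B3LYP-D3(BJ)/def2-SVP, B3LYP/6-31G(d)//B3LYP-D3(BJ)/def2-SVP lowers the barrier, counted from the reactant at its lowest located minimum, by 1.2 kcal/mol, both in electronic energy in the gas phase. In the second comparison, set against B3LYP-D3(BJ)/def2-SVP, M06-2X/6-311+G(d,p)//B3LYP-D3(BJ)/def2-SVP raises the barrier, counted from the reactant at its lowest located minimum, by 6.9 kcal/mol, both in electronic energy in the gas phase. In the third comparison, set against B3LYP-D3(BJ)/def2-SVP, M06-2X/6-31G(d)//B3LYP-D3(BJ)/def2-SVP raises the barrier, counted from the reactant at its lowest located minimum, by 8.0 kcal/mol, both in electronic energy in the gas phase.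

Beyond the saddle point lies the open-chain product. The step shows a reaction energy in electronic energy between the minima at the two ends of the path at B3LYP-D3(BJ)/def2-SVP in the gas phase that comes to -31.0 kcal/mol. It also shows a reaction energy in electronic energy between the minima at the two ends of the path at ωB97M-V/def2-TZVP//B3LYP-D3(BJ)/def2-SVP in the gas phase that comes to -24.8 kcal/mol.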